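Reactant end of the path, where nothing has started to change yet: two molecules, with no bond between them. Written out with labels, the whole change is `[CH2:8]=[S+:7][O-:6].CC(C)(C)C(=O)[CH:5]=[CH2:1]>>CC(C)(C)C(=O)[C@@H:5]1[O:6][S:7][CH2:8][CH2:1]1`. The step drawn here, read from left to right, is a 1,3-dipolar cycloaddition of a sulfine (a thiocarbonyl oxide) to an alkene.

Take the sulfine `[CH2:8]=[S+:7][O-:6]`: three heavy atoms in a chain, O6 on S7 on C8. C8 is a methylene end, double-bonded to S7 as drawn, and it carries two hydrogens and nothing else. S7 has a formal plus charge and O6 a formal minus charge, and O6 is bonded to S7 alone. So the two ends of this chain are C8 and O6.

Now the alkene `[CH2:1]=[CH:5]C(=O)C(C)(C)C`. C1 is its terminal methylene, with two hydrogens. C5 is the inner alkene carbon, with one hydrogen, and it also carries the carbonyl carbon of a ketone. The other side of that carbonyl carbon holds a tert-butyl group, a quaternary carbon with three methyl groups. Note for later: C5 is the one reacting carbon with a substituent other than hydrogen. C1 and C8 bear hydrogens alone. The acyl group is bonded directly to C5, and the tert-butyl group stands two bonds from C5.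

Reading the two sides of the arrow, two bonds form: C8-C1 and O6-C5. Each joins one end of the sulfine chain to an alkene carbon, methylene to methylene and oxygen to the carbon with the acyl group. Nothing breaks outright. C8-S7 drops to a single bond, and C1-C5 drops to a single bond. S7-O6 is drawn as a single bond on both sides, and the formal charges on S7 and O6 are gone in the product `CC(C)(C)C(=O)[C@H]1CCSO1`.

That product has a five-membered ring, running C5, O6, S7, C8, C1 and back to C5: one oxygen, one sulfur, three carbons. C5 is now a ring carbon with one hydrogen and the acyl group outside the ring, and it is drawn as a stereocentre. The ketone and the tert-butyl group stand unchanged as drawn.

Between the two ends lies the saddle point, where the reacting atoms form a ring of five atoms; the shape is exo, and the ketone's carbonyl group is s-cis to the reacting C1-C5 double bond. What I want to pin down: how far have C8-C1 and O6-C5 come there, and where does that stand among steps of this class?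

Counted from the complex of the two partners, the energies are electronic, at B3LYP-D3(BJ)/def2-SVP in the gas phase; how far a bond has come is measured by the share made of its change in Wiberg bond order from end to end of the path. 12.8 kcal/mol up to the saddle point, -35.1 kcal/mol from end to end of the path. The saddle point has C8-C1 at 2.05 Å (bond order 0.47) and O6-C5 at 2.44 Å (bond order 0.22). At the saddle point the two forming bonds have come 34% of their way on the mean; its class, 299 steps computed alike, has a median of 37%, with eight of ten from 33% to 39%: this step lies at the lower edge of that span, within a point of its end. Up to a reaction energy of -30.6 kcal/mol, their median, these steps make up the more downhill half, with saddle points at a median of 36%; the other half at 38%: in this class the bonds have come less far at the saddle points of the more downhill steps; this step is of the more downhill half. Three classes, computed alike and ordered by their median reaction energies, each with that median and, behind it, the median of how far the bonds have come at its saddle points: 166 steps of the kind an intramolecular Diels-Alder reaction: -36.3 kcal/mol, 35%; this step's own class, 299 steps: -30.6 kcal/mol, 37%; 408 steps of the kind a cheletropic loss of sulfur dioxide from a 3-sulfolene to a diene: +1.1 kcal/mol, 54%. Within 4 points of the median of this step's class: there lie eight of ten or more of its steps, and so much a next step of the class has to allow for; less far the more downhill that next step is. Oxidised sulfur needs a larger basis than def2-SVP. With the geometries unchanged, a better level, ωB97M-V/def2-TZVP, gives this step a barrier of 20.9 kcal/mol and a reaction energy of -29.0 kcal/mol. At ωB97M-V/def2-TZVP the median reaction energy for this step's class would be about -27 kcal/mol in place of -30.6 kcal/mol. At ωB97M-V/def2-TZVP the median reaction energy for the cheletropic loss of sulfur dioxide from a 3-sulfolene to a diene would be about +14 kcal/mol in place of +1.1 kcal/mol.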